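Let us put both molecules on the board and read what sits around the reacting atoms. In `C[C:9](=[CH2:6])[CH2:8]O` the carbon C9 carries a methyl group and is doubly bonded to the methylene end C6. Its other neighbour, C8, carries the hydroxyl group and the hydrogen H8. In `C=[C:3]=[NH:5]` the central carbon C3 is doubly bonded on one side to a methylene carbon and on the other side to N5, which carries one hydrogen of its own.

Now we compare with the product, `C=[C:3]([NH2:5])[CH2:6]/[C:9](C)=[CH:8]\O`. C6-C3 forms and joins the two molecules. N5-H8 forms, and C8-H8 breaks, which means that the hydrogen is handed from carbon to nitrogen. C6-C9 drops to a single bond. C9-C8 rises to a double bond, with the hydroxyl group now standing on an alkene carbon. C3-N5 drops to a single bond, and the nitrogen ends as an amino group. At the saddle point the reacting atoms C3, N5, H8, C8, C9 and C6 form a ring of six atoms.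

The geometries we work with were optimised at B3LYP-D3(BJ)/def2-SVP in the gas phase. Every other level we write down is a single point on those optimised structures.

What we want to know is this. How high is the barrier of this step? And by how much does the number differ when we hand the same structures to the other levels?

We settle our convention now: unless something else is named, an energy here is an electronic energy at B3LYP-D3(BJ)/def2-SVP in the gas phase, and a barrier is counted from the separated molecules. We start with the geometry's own level, where the step has a 26.5 kcal/mol barrier in electronic energy above the separated molecules at B3LYP-D3(BJ)/def2-SVP in the gas phase. For the second entry we write a 32.7 kcal/mol barrier in electronic energy above the separated molecules at B3LYP/def2-SVP//B3LYP-D3(BJ)/def2-SVP in the gas phase. Next on the board comes a 34.2 kcal/mol barrier in electronic energy above the separated molecules at M06-2X/def2-TZVP//B3LYP-D3(BJ)/def2-SVP in the gas phase. The fourth entry is a 34.5 kcal/mol barrier in electronic energy above the separated molecules at ωB97M-V/def2-TZVP//B3LYP-D3(BJ)/def2-SVP in the gas phase.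

Now we take the differences, in the same order of levels. Set against B3LYP-D3(BJ)/def2-SVP, B3LYP/def2-SVP//B3LYP-D3(BJ)/def2-SVP raises the barrier, counted from the separated molecules, by 6.2 kcal/mol, both in electronic energy in the gas phase. Set against B3LYP-D3(BJ)/def2-SVP, M06-2X/def2-TZVP//B3LYP-D3(BJ)/def2-SVP raises the barrier, counted from the separated molecules, by 7.7 kcal/mol, both in electronic energy in the gas phase. Set against B3LYP-D3(BJ)/def2-SVP, ωB97M-V/def2-TZVP//B3LYP-D3(BJ)/def2-SVP raises the barrier, counted from the separated molecules, by 8.0 kcal/mol, both in electronic energy in the gas phase.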